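The ring of atoms in which the bonds change, six of them at the saddle point, belongs to the step `C#[C:7][CH:2](C[C:1](C)=[O:6])[OH:5]>>C#[C:7][C:1](C)(C[CH:2]=[O:5])[OH:6]`. A carbon-carbon bond forms, a hydrogen-oxygen bond forms, a carbon-carbon bond breaks, a hydrogen-oxygen bond breaks, a carbon-oxygen single bond becomes a double bond and a carbon-oxygen double bond becomes a single bond: this pattern the step shares with the other members of its class, steps that start from one molecule, all from two public data sets, all recomputed at one level. The class takes in which changing bonds share an atom and leaves out all else in a structure; in size the members go up to 10 non-hydrogen atoms. The reactant `C#[C:7][CH:2]([OH:5])C[C:1](C)=[O:6]` is an open carbon chain that holds a ketone and a secondary alcohol, with one methylene group between the two functional carbons. C1 is the ketone carbon: it carries the double bond to O6, a methyl group and that methylene group. C2 is the alcohol carbon: it carries one hydrogen, the hydroxyl oxygen O5 with its hydrogen H5, the methylene group and the ethynyl group, which is bonded through C7. The ring at the saddle point contains, in order, C1, C7, C2, O5, H5 and O6. On the carbon side, C1-C7 forms and C2-C7 breaks. On the hydrogen side, O6-H5 forms and O5-H5 breaks. C2-O5 rises to a double bond and C1-O6 drops to a single bond. The product `C#[C:7][C:1](C)([OH:6])C[CH:2]=[O:5]` is a tertiary alcohol and an aldehyde: C1 now bears the ethynyl group and the hydroxyl oxygen O6 with the former H5, and C2 is the aldehyde carbon, doubly bonded to O5. The two barriers are taken from the minimum at the reactant end of the path; one level serves throughout, B3LYP-D3(BJ)/def2-SVP, for geometries and harmonic frequencies too; free energies are for an ideal gas at 1 atm, 298.15 K; in this class one molecule passes through the saddle point. To reach a free energy of activation the electronic barrier is corrected for zero-point energy, for thermal enthalpy and, through minus the temperature times its change, for entropy. This step's barrier: 57.8 kcal/mol in electronic energy, 55.9 kcal/mol in free energy; the correction is -1.9 kcal/mol. 162 of this class's steps give a median correction of -2.6 kcal/mol; their middle four fifths span -4.0 kcal/mol to -1.5 kcal/mol; the step told here lies inside that range. On a further step of the class take 2.6 kcal/mol off the electronic barrier and keep a margin of 1.4 kcal/mol: that held in at least four of five counted steps. Here: 57.8 kcal/mol less 2.6 kcal/mol leaves 55.2 kcal/mol, against 55.9 kcal/mol computed: 0.7 kcal/mol apart, inside the margin.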